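In `C[Si](C)(C)[C@H:6]1[CH:3]=[C:7](C(F)(F)F)[O:5]1>>C[Si](C)(C)/[CH:6]=[CH:3]/[C:7](C(F)(F)F)=[O:5]` the bond to break is O5-C6, and no two atoms that were apart have to be joined. The rest is a shift among bonds already in place: O5-C7 rises to a double bond, C3-C6 rises to a double bond, and C7-C3 drops to a single bond. The starting material is a four-membered ring with one oxygen in it, and the product is an open-chain ketone. C7 carries the trifluoromethyl group from start to finish.

Now swap one group. The trimethylsilyl group on C6 makes way for a 4-(methoxycarbonyl)phenyl group, as in `COC(=O)c1ccc([C@H:6]2[CH:3]=[C:7](C(F)(F)F)[O:5]2)cc1`, and the rest of the molecule stays as drawn. In the trimethylsilyl member silicon is bonded straight to C6; in the other member a carbon of the benzene ring is bonded to C6, with the ester group across the ring from it. The varied group sits right on a reacting atom: C6 is one end of O5-C6, the bond that breaks, and one end of C3-C6, which rises to a double bond.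

Before I plan around this ring opening, I want plain answers to four questions. What does the swap do to the barrier? How far has O5-C6 got at the transition state in each member, and what charge sits on its oxygen? What charge does C6 carry there? And where does the step end?

What follows is electronic energy at ωB97M-V/def2-TZVP on geometries from B3LYP-D3(BJ)/def2-SVP in the gas phase wherever nothing else is named, with each barrier counted from the reactant at its lowest located minimum. In the calculation, going from the trimethylsilyl member to the 4-(methoxycarbonyl)phenyl member lowers the barrier in electronic energy above the reactant at its lowest located minimum at ωB97M-V/def2-TZVP//B3LYP-D3(BJ)/def2-SVP in the gas phase by 8.0 kcal/mol, from 28.3 kcal/mol to 20.3 kcal/mol.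

Now to the transition states, one bond at a time. By bond order is meant the Wiberg bond order in the IAO basis, by charge the IAO charge, at B3LYP-D3(BJ)/def2-SVP. Seen along the whole path, the transition state is central in both members. Turning to the bond that breaks and the oxygen at its end, the two members are about the same in the share of its change in bond order that O5-C6 has made and the charge on O5, all at the transition state. The other end of that bond is C6, the atom that bears the varied group. On that carbon, the charge on C6 at the transition state of the 4-(methoxycarbonyl)phenyl member, 0.09 e, is more positive than that at the transition state of the trimethylsilyl member, -0.16 e.

Both members finish as open-chain ketones with the double bond C3-C6 in place. As for where the step ends, the reaction energy in electronic energy between the separate, relaxed molecules of the two sides at ωB97M-V/def2-TZVP//B3LYP-D3(BJ)/def2-SVP in the gas phase for the 4-(methoxycarbonyl)phenyl member, -27.2 kcal/mol, is lower than that for the trimethylsilyl member, -25.1 kcal/mol. In a last look at the two barriers, the barrier in electronic energy above the reactant at its lowest located minimum at B3LYP-D3(BJ)/def2-SVP in the gas phase for the 4-(methoxycarbonyl)phenyl member, 16.1 kcal/mol, is lower than that for the trimethylsilyl member, 25.5 kcal/mol.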